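The reactant `C[CH2:4][NH:6][CH2:8][CH:1](C)O` is a secondary amine whose nitrogen N6 carries two carbon arms. One arm is an ethyl group: its methylene carbon C4 bears the hydrogen H4 and a methyl group. The other arm starts with the methylene carbon C8, which is joined to the carbinol carbon C1; C1 in turn holds a hydroxyl group and a methyl group. With its labels the step is written `C[CH2:4][NH:6][CH2:8][CH:1](C)O>>C/[CH:4]=[NH+:6]/[CH2-:8].C[CH2:1]O`. Read off the drawing, C1-C8 breaks, C4-H4 breaks and C1-H4 forms, so that C1 leaves with its hydroxyl group as `CCO`. What remains is `[CH2-:8]/[NH+:6]=[CH:4]/C`, drawn with a positive formal charge on N6, a negative one on C8 and a double bond from N6 to C4. At the saddle point the reacting atoms form a ring of five atoms.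

From the structures alone the forecaster reasoned that a product with separated charges and no surroundings to support them should lie very high in energy. It expected the transition state to be late for that reason. The forecaster judged the cleavage of the carbon-carbon bond to be the difficult part, since nothing on C8 would ease the cost of the negative charge. It expected this cleavage to come before the making of the new bond from C1 to H4, with positive character on C1 that the hydroxyl oxygen would support. The forecaster pictured the hydrogen as crossing only once that centre had built up, and it therefore expected a path in two stages through a single transition state. The forecaster concluded that the barrier should stand above those of ordinary thermal reactions.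

Two conventions come before the numbers. For the energies, barriers are counted from the minimum at the reactant end of the path; unless something else is named they are given in electronic energy, in the gas phase, at B3LYP-D3(BJ)/def2-SVP. For the bonds, the bond orders are of Wiberg's kind, in the IAO basis.

How high is the climb? The path's own top corresponds to a barrier of 78.6 kcal/mol in electronic energy above the minimum at the reactant end of the path at B3LYP-D3(BJ)/def2-SVP in the gas phase. A single-point energy on the same geometry yields a barrier of 86.7 kcal/mol in electronic energy above the minimum at the reactant end of the path at ωB97M-V/def2-TZVP//B3LYP-D3(BJ)/def2-SVP in the gas phase. On the height, the blind forecast of 65.0 kcal/mol for the barrier in electronic energy above the minimum at the reactant end of the path at B3LYP-D3(BJ)/def2-SVP in the gas phase lies 13.6 kcal/mol under the calculated value.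

Where on the path does this top stand? According to the calculation, the transition state comes at 76% of the stretch of the path in which the bonds change. A point right beside it shows where H4 stands between its two carbon atoms and how far apart C1 and C8 are: at 75% of the stretch of the path in which the bonds change the electronic energy at B3LYP-D3(BJ)/def2-SVP in the gas phase is 78.5 kcal/mol above the minimum at the reactant end of the path, with C1-H4 at 1.55 Å (bond order 0.35), C1-C8 at 2.65 Å (0.36), C4-H4 at 1.28 Å (0.60). Of the two bonds that break, C1-C8 is further along than C4-H4 at the transition state. As to the position of the saddle point, the blind forecast that the transition state would be late does not hold: judged by how far the bond changes have come, the transition state is central.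

What remains to look at is the product end, where the two fragments and the place of H4 can be inspected: at 100% of the stretch of the path in which the bonds change the electronic energy at B3LYP-D3(BJ)/def2-SVP in the gas phase is 58.1 kcal/mol above the minimum at the reactant end of the path, with C1-H4 at 1.11 Å (bond order 0.88), C1-C8 at 2.77 Å (0.03), C4-H4 at 1.89 Å (0.06).

The sequence of the bond changes can be followed through their midpoints. In the computed path C1-C8 reaches half of its change at 67% of the stretch of the path in which the bonds change, and C1-H4 reaches half of its change at 78% of that stretch. The blind forecast that C1-C8 would change before C1-H4 along the path has the numbers leaning in its favour: they put C1-C8 ahead, though not by enough on every measure for a firm call. Regarding the number of stages: the forecast that the path would run in two stages does not hold: the path runs in one stage.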